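The bonds to be made and broken are read off the labelled atoms of `c1cncc(-c2cc[c:5]([N:8]=[N+:9]=[N-:4])[n:2]c2)c1>>c1cncc(-c2cc[c:5]3[n:8][n:9][n:4][n:2]3c2)c1`. As drawn, from left to right, this step is an azide-tetrazole ring closure. On the left stands `[N-:4]=[N+:9]=[N:8][c:5]1ccc(-c2cccnc2)c[n:2]1`, a pyridine ring in which the ring nitrogen N2 has the carbon C5 as one neighbour and a carbon bearing a hydrogen as the other. Neither N2 nor C5 bears a hydrogen itself; C5 carries the azide chain. That chain runs N8, N9, N4: N8 is bonded to C5, the middle atom N9 bears the formal positive charge, and the terminal atom N4 bears the formal negative charge. Para to C5 on the same ring, a second pyridine ring is attached through the carbon meta to its own nitrogen. On the right stands `c1cncc(-c2cc[c:5]3[n:8][n:9][n:4][n:2]3c2)c1`, a neutral bicyclic molecule with no formal charges on any atom. Its five-membered ring, of four nitrogens and one carbon, shares an edge with a six-membered ring of one nitrogen and five carbons. The shared edge joins C5 and N2. N2-N4 is the one new bond, and no bond breaks. N2 has three neighbours on the product side, and the open chain has become part of a ring in which N4 lies between N9 and N2. C5-N8, single in the azide, gains double-bond character in the new ring. A reaction energy is the difference between the reactant and the product, each at its lowest located minimum; all energies are electronic energies in the gas phase; one set of geometries, optimised at B3LYP-D3(BJ)/def2-SVP, serves both levels. At M06-2X/def2-TZVP this step's reaction energy is -1.4 kcal/mol; at ωB97M-V/def2-TZVP it is -3.9 kcal/mol: the reaction energy shifts by -2.5 kcal/mol. Over 401 counted steps of this class, the median shift is -2.4 kcal/mol and eight of ten fall between -2.9 kcal/mol and -2.2 kcal/mol; this step is among those counted and lies inside that span. As to a further step of the class, its reaction energy at M06-2X/def2-TZVP less 2.4 kcal/mol stands for the one at ωB97M-V/def2-TZVP, allowing 0.5 kcal/mol, that span's farthest reach from its median; what the margin covers is the shift's spread among the counted steps, not the error of either level. Applied to this step, the rule turns -1.4 kcal/mol into -3.8 kcal/mol (less 2.4 kcal/mol), against -3.9 kcal/mol at ωB97M-V/def2-TZVP; the difference, 0.1 kcal/mol, is inside the margin.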